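Which number do I quote as the barrier of this step?

Start with what the drawing shows: `Br[c:1]1[cH:3][cH:5]o[cH:7]1.O=C1C=CC(=O)[CH:2]=[C:8]1Cl>>O=C1C=CC(=O)[C@@H:2]2[C@@H:5]3O[C@@H:7]([C:1](Br)=[CH:3]3)[C@:8]12Cl`. In the furan `Br[c:1]1[cH:3][cH:5]o[cH:7]1` the bromine sits on C1, and C1 is bonded to C7, one of the two carbons next to the ring oxygen. In the other partner `O=C1C=CC(=O)[CH:2]=[C:8]1Cl` the chlorine sits on C8, a hydrogen sits on C2, and each of these two carbons is bonded to a carbonyl carbon. As drawn, from left to right, this step is a Diels-Alder reaction. Two bonds form, C5-C2 and C7-C8. C2-C8, C5-C3 and C1-C7 each drop to a single bond, and C3-C1 rises to a double bond.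

What would one guess from these structures alone? The forecaster reasoned that the two carbonyl groups would pull electron density from the reacting alkene. It thought the chlorine on C8 would add to that pull. The forecaster expected the furan to give up part of its stabilisation, and that should raise the barrier. The bromine was expected to make the furan a poorer donor and slow the step. A new quaternary carbon bearing chlorine at C8 should add to the climb as well. For the reaction energy, the forecaster reasoned that two pi bonds becoming two sigma bonds would pay; it thought the lost furan stabilisation and the oxygen-bridged bicycle would cut the gain. It expected the adduct to lie below the separated molecules.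

Now for the number itself. The level is ωB97M-V/def2-TZVP//B3LYP-D3(BJ)/def2-SVP in the gas phase, the energies are given in electronic energy and a barrier is counted from the separated molecules, unless something else is named. The transition state has a ring of six reacting atoms and an exo shape. The calculation finds a barrier that comes to 17.9 kcal/mol in electronic energy above the separated molecules at ωB97M-V/def2-TZVP//B3LYP-D3(BJ)/def2-SVP in the gas phase. The blind forecast of 18.0 kcal/mol for the barrier in electronic energy above the separated molecules at ωB97M-V/def2-TZVP//B3LYP-D3(BJ)/def2-SVP in the gas phase lies 0.1 kcal/mol over the calculated value and counts as a hit.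

That is one number of several, all for one saddle point. The next kind of energy gives a barrier that comes to 18.8 kcal/mol in electronic energy with zero-point energy above the separated molecules at ωB97M-V/def2-TZVP//B3LYP-D3(BJ)/def2-SVP in the gas phase. One further kind brings a barrier that comes to 18.4 kcal/mol in enthalpy above the separated molecules at ωB97M-V/def2-TZVP//B3LYP-D3(BJ)/def2-SVP in the gas phase. The free energy of activation is the free-energy difference between the saddle point and the separated molecules. Here the calculation places a barrier that comes to 32.5 kcal/mol in free energy (harmonic, 1 atm) above the separated molecules at ωB97M-V/def2-TZVP//B3LYP-D3(BJ)/def2-SVP in the gas phase. Another treatment of the low modes gives a barrier that comes to 33.2 kcal/mol in free energy (low modes after Grimme, 1 atm) above the separated molecules at ωB97M-V/def2-TZVP//B3LYP-D3(BJ)/def2-SVP in the gas phase. Another standard state gives a barrier that comes to 30.6 kcal/mol in free energy (harmonic, 1 M) above the separated molecules at ωB97M-V/def2-TZVP//B3LYP-D3(BJ)/def2-SVP in the gas phase. Both changes at once leave a barrier that comes to 31.3 kcal/mol in free energy (low modes after Grimme, 1 M) above the separated molecules at ωB97M-V/def2-TZVP//B3LYP-D3(BJ)/def2-SVP in the gas phase.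

The level can change too, on fixed geometries. Level after level on the same structures (the saddle point and the minima on both sides, from B3LYP-D3(BJ)/def2-SVP), the barrier in electronic energy above the separated molecules in the gas phase reads 13.9 kcal/mol at B3LYP-D3(BJ)/def2-SVP, 26.0 kcal/mol at B3LYP/6-31G(d), 18.5 kcal/mol at B3LYP-D3(BJ)/def2-TZVP, 13.9 kcal/mol at PBE0-D3(BJ)/def2-TZVP and 17.9 kcal/mol at ωB97M-V/def2-TZVP. Against the geometry's own level, going from B3LYP-D3(BJ)/def2-SVP to B3LYP/6-31G(d)//B3LYP-D3(BJ)/def2-SVP, in electronic energy in the gas phase, raises the barrier, counted from the separated molecules, by 12.1 kcal/mol. In a second comparison, going from B3LYP-D3(BJ)/def2-SVP to B3LYP-D3(BJ)/def2-TZVP//B3LYP-D3(BJ)/def2-SVP, in electronic energy in the gas phase, raises the barrier, counted from the separated molecules, by 4.6 kcal/mol. In a third, going from B3LYP-D3(BJ)/def2-SVP to PBE0-D3(BJ)/def2-TZVP//B3LYP-D3(BJ)/def2-SVP, in electronic energy in the gas phase, moves the barrier, counted from the separated molecules, by 0.0 kcal/mol: the two values count as about the same.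

Where does the step lead? The step ends with a reaction energy of -12.4 kcal/mol in electronic energy between the separate, relaxed molecules of the two sides at ωB97M-V/def2-TZVP//B3LYP-D3(BJ)/def2-SVP in the gas phase. The blind forecast of -11.0 kcal/mol for the reaction energy in electronic energy between the separate, relaxed molecules of the two sides at ωB97M-V/def2-TZVP//B3LYP-D3(BJ)/def2-SVP in the gas phase lies 1.4 kcal/mol over the calculated value and counts as a hit. The path also shows a reaction energy of -5.4 kcal/mol in electronic energy between the minima at the two ends of the path at ωB97M-V/def2-TZVP//B3LYP-D3(BJ)/def2-SVP in the gas phase. The calculation also has a reaction energy of 2.2 kcal/mol in electronic energy between the minima at the two ends of the path at B3LYP-D3(BJ)/def2-SVP in the gas phase.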